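`CC(C)[C@@H]1CC[C@@H](C)C[C@H]1OC(=O)c1ccc[c:3]([Br:2])c1.[Cu:4]<-1([N:1]2CCCC2=O)<-[n]2c(cccc2)-c2[n]1cccc2`

I start with what stays the same. The ester stays whole, the pyridine rings stay joined, and N1 stays bonded to Cu4. Here is the step, menthyl bromobenzoate meeting a copper complex of bipyridine and pyrrolidinone: `CC(C)[C@@H]1CC[C@@H](C)C[C@H]1OC(=O)c1ccc[c:3]([Br:2])c1.[Cu:4]<-1([N:1]2CCCC2=O)<-[n]2c(cccc2)-c2[n]1cccc2>>[Cu:4]<-1([c:3]2cc(ccc2)C(O[C@@H]2C[C@H](C)CC[C@H]2C(C)C)=O)(<-[n]2ccccc2-c2cccc[n]21)([N:1]1CCCC1=O)[Br:2]`. The step is the cleavage of an aryl-halogen bond at a neutral copper complex, an oxidative addition. I mark the bonds that change. As drawn, Cu4-C3 and Cu4-Br2 form, and C3-Br2 breaks. Geometries and energies come from OrbMol v2, a neural network potential. Now I read the metal. In the starting complex Cu4 carries bipyridine and a deprotonated pyrrolidinone. At the start the two molecules make up a single complex. The remaining steps of the cycle were not computed. The aryl halide is not yet bound to Cu4 at the start, and its approach is part of the climb. The complex was taken as a singlet throughout.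

The forecaster had the drawing, the kind of step, the method and a note on the starting form, but no number. The forecaster reasoned that the anionic N1 and the chelate made Cu4 fairly electron-rich, able to push density into the antibonding orbital of C3-Br2. Yet the forecaster also judged that copper held its filled d shell tightly and that giving up those electrons was costly. The forecaster pictured the end as a crowded centre carrying aryl, bromide, amide and both bipyridine nitrogens, with at least one bipyridine nitrogen drawing away from the metal. The ester, meta to C3, seemed to withdraw electrons modestly and to help the new Cu4-C3 bond a little without making the step easy. The terpene-derived alkyl group sat far away, and its weak dispersion contacts seemed likely only to deepen the encounter minimum and raise the climb a little. The gas phase offered no stabilisation for the charge separation as bromide departed, and the new bonds did not seem to repay the cleavage and the oxidation cost in full, which pointed to a high barrier and an uphill end. The forecaster drew a late saddle, with the metal bridging C3 and Br2, Cu4-C3 already near its final length and C3-Br2 well stretched.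

Now I turn to the calculation. OrbMol v2 aims to copy ωB97M-V/def2-TZVPD, and a small network taught at that level on similar steps corrected its electronic energies. The electronic energies hold no zero-point energy. Gas-phase electronic energy is meant, counted from the starting minimum. I read an activation barrier of 29.6 kcal/mol. The start is one located arrangement of the partners, in one conformer, which need not be the lowest. The forecast of 31.0 kcal/mol for the barrier lay 1.4 kcal/mol too high. Next I take the end of the step. The step ends 21.8 kcal/mol above its start. For the end minus the start the forecast was 13.0 kcal/mol, 8.8 kcal/mol too low. That leaves 7.8 kcal/mol for the reverse step.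

I follow the breaking bond first. C3-Br2 comes to 2.28 Å at the saddle point, against 1.90 Å at the start and 2.99 Å at the end. The guess of 2.25 Å for C3-Br2 at the saddle point ended up 0.03 Å too short. Then I follow the aryl carbon onto the metal. Cu4-C3 is 2.05 Å at the saddle point and 1.89 Å at the end. The guess of 2.00 Å for Cu4-C3 in the transition state proved 0.05 Å too short. The bromine has its own bond to track. Cu4-Br2 is 2.36 Å in the transition state and 2.32 Å at the end. I finish with the angles at the metal and the amide. The angle C3-Cu4-Br2 passes from 62° in the transition state to 90° at the end. The angle N1-Cu4-C3 runs from 89° at the saddle to 81° at the end. Cu4-N1 goes from 1.95 Å in the transition structure to 1.88 Å at the end. Copper holds one nitrogen of the chelating ligand only loosely at the end of this step.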